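The bonds to be made and broken, named by the labels on their atoms, can be read from the drawn reaction `C#[C:8][C:3](=O)O.C=[C:2]=[C:9](C)C>>C#[C:8][C:9](C)(C)[C:2](=C)[C:3](=O)O`. The steps classed with this one are steps that start from two molecules, taken from a public data set and computed anew; they share one pattern of bonds with it: two carbon-carbon bonds form, a carbon-carbon bond breaks and a carbon-carbon double bond becomes a single bond. In the steps of one class the same bonds change and the same ones share an atom; the members have at most 10 non-hydrogen atoms.

One reactant, `C#[C:8][C:3](=O)O`, is propiolic acid: C8 is the inner carbon of a terminal alkyne, and it is joined directly to the carboxyl carbon C3, which bears a carbonyl oxygen and a hydroxyl group. The other reactant, `C=[C:2]=[C:9](C)C`, is an allene: its central carbon C2 carries one double bond to a terminal methylene group and another to C9, and C9 bears two methyl groups. C3-C8 breaks; this is the single bond joining the alkyne to the carboxyl group. C9-C8 forms and joins the alkyne through C8 to the methyl-bearing end of the allene. C2-C3 forms and joins the carboxyl group to the central allene carbon. C9-C2 drops to a single bond. At the saddle point the reacting atoms form a ring of four atoms, in the sequence C2, C3, C8, C9. In the product, `C#[C:8][C:9](C)(C)[C:2](=C)[C:3](=O)O`, C9 is a quaternary carbon bearing its two methyl groups, C2 and the alkyne carbon C8. C2 bears the methylene group, C9 and the carboxyl carbon C3. C8 now bears C9 in place of C3, and C3 bears C2 in place of C8.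

Both barriers count from the separated molecules, at B3LYP-D3(BJ)/def2-SVP, with geometries and harmonic frequencies of that level, as ideal gases at 298.15 K and 1 atm each; in this class two molecules meet at the saddle point. A free energy of activation holds more than the electronic barrier: the changes in zero-point energy and thermal enthalpy, and the entropy change times minus the temperature. A correction of +12.0 kcal/mol leads from this step's barrier of 57.2 kcal/mol in electronic energy to 69.2 kcal/mol in free energy. +12.9 kcal/mol is the entropy term by itself: where two molecules moved and turned freely, one unit does so at the saddle point, and the rest has become vibration. Counted over 186 of the class's steps, the correction has a median of +13.8 kcal/mol; the middle four fifths reach from +12.2 kcal/mol to +15.2 kcal/mol; the step told here lies under that range. A margin of 1.6 kcal/mol around the electronic barrier plus 13.8 kcal/mol took in at least four in five of these steps: keep it for a further step. Here: 71.0 kcal/mol by the sum, 69.2 kcal/mol by the calculation: 1.8 kcal/mol apart, outside the margin.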